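`Br[C:8]#[N+:5][O-:4].c1cncc([C:3]2=[CH:9]CCC2)c1`

Bonds to make: C8-C3 and O4-C9, in `Br[C:8]#[N+:5][O-:4].c1cncc([C:3]2=[CH:9]CCC2)c1>>Br[C:8]1=[N:5][O:4][C@H:9]2CCC[C@@:3]12c1cccnc1`. Nothing is drawn as breaking outright, but C3-C9 drops to a single bond and C8-N5 drops to a double bond. As drawn, from left to right, this step is a 1,3-dipolar cycloaddition of a nitrile oxide to an alkene. Reading the structures: C8 carries the bromine and is joined to N5, which is joined to O4. C3 carries the pyridine ring, C9 carries a hydrogen, and both belong to a five-membered carbocycle. The two new bonds close a new five-membered ring of C8, N5, O4, C9 and C3. At the saddle point the reacting atoms form a ring of five atoms.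

The saddle point and the minima on both sides were optimised at B3LYP-D3(BJ)/def2-SVP; every other level below is a single point on those structures. How high is the barrier at the geometry's own level, what is the reaction energy, and how far does each number differ from level to level?

The level is B3LYP-D3(BJ)/def2-SVP in the gas phase, the energies are given in electronic energy and a barrier is counted from the separated molecules, unless something else is named. The calculation gives a 3.6 kcal/mol barrier above the separated molecules, in electronic energy at B3LYP-D3(BJ)/def2-SVP in the gas phase. For the step as a whole it finds a reaction energy of -50.6 kcal/mol between the separate, relaxed molecules of the two sides, in electronic energy at B3LYP-D3(BJ)/def2-SVP in the gas phase.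

Next comes the dispersion term. The single point with that term left out yields a 14.4 kcal/mol barrier above the separated molecules, in electronic energy at B3LYP/def2-SVP//B3LYP-D3(BJ)/def2-SVP in the gas phase. Across the step it has a reaction energy of -40.1 kcal/mol between the separate, relaxed molecules of the two sides, in electronic energy at B3LYP/def2-SVP//B3LYP-D3(BJ)/def2-SVP in the gas phase. At B3LYP-D3(BJ)/def2-SVP, in electronic energy, the D3(BJ) dispersion term lowers the barrier, counted from the separated molecules, by 10.8 kcal/mol.

A different functional on the same basis set comes next. Its single point comes out with a 4.7 kcal/mol barrier above the separated molecules, in electronic energy at PBE0-D3(BJ)/def2-SVP//B3LYP-D3(BJ)/def2-SVP in the gas phase. The step as a whole carries a reaction energy of -56.5 kcal/mol between the separate, relaxed molecules of the two sides, in electronic energy at PBE0-D3(BJ)/def2-SVP//B3LYP-D3(BJ)/def2-SVP in the gas phase. With B3LYP-D3(BJ)/def2-SVP as the reference, PBE0-D3(BJ)/def2-SVP//B3LYP-D3(BJ)/def2-SVP gives a barrier, counted from the separated molecules, that is 1.1 kcal/mol higher, in electronic energy in the gas phase.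

Now the basis set, keeping the functional and the dispersion term of the geometry's level. One single point yields a 6.1 kcal/mol barrier above the separated molecules, in electronic energy at B3LYP-D3(BJ)/def2-TZVP//B3LYP-D3(BJ)/def2-SVP in the gas phase. For the whole step there is a reaction energy of -46.8 kcal/mol between the separate, relaxed molecules of the two sides, in electronic energy at B3LYP-D3(BJ)/def2-TZVP//B3LYP-D3(BJ)/def2-SVP in the gas phase. With B3LYP-D3(BJ)/def2-SVP as the reference, B3LYP-D3(BJ)/def2-TZVP//B3LYP-D3(BJ)/def2-SVP gives a barrier, counted from the separated molecules, that is 2.5 kcal/mol higher, in electronic energy in the gas phase.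

The other basis set brings two starting points for the barrier: the calculation has a 1.5 kcal/mol barrier above the separated molecules, in electronic energy at B3LYP-D3(BJ)/6-31G(d)//B3LYP-D3(BJ)/def2-SVP in the gas phase, and also a 9.5 kcal/mol barrier above the complex of the two partners, in electronic energy at B3LYP-D3(BJ)/6-31G(d)//B3LYP-D3(BJ)/def2-SVP in the gas phase. Keep basis-set superposition in mind: with a double-zeta basis, partners that sit close use each other's basis functions, so the complex and the saddle point both come out a few kcal/mol too low relative to the separated molecules. With B3LYP-D3(BJ)/def2-SVP as the reference, B3LYP-D3(BJ)/6-31G(d)//B3LYP-D3(BJ)/def2-SVP gives a barrier, counted from the separated molecules, that is 2.1 kcal/mol lower, in electronic energy in the gas phase. The step as a whole carries a reaction energy of -55.7 kcal/mol between the separate, relaxed molecules of the two sides, in electronic energy at B3LYP-D3(BJ)/6-31G(d)//B3LYP-D3(BJ)/def2-SVP in the gas phase.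

One more single point remains. It comes out with an 8.2 kcal/mol barrier above the separated molecules, in electronic energy at M06-2X/6-31G(d)//B3LYP-D3(BJ)/def2-SVP in the gas phase. Across the step it has a reaction energy of -61.7 kcal/mol between the separate, relaxed molecules of the two sides, in electronic energy at M06-2X/6-31G(d)//B3LYP-D3(BJ)/def2-SVP in the gas phase. With B3LYP-D3(BJ)/def2-SVP as the reference, M06-2X/6-31G(d)//B3LYP-D3(BJ)/def2-SVP gives a barrier, counted from the separated molecules, that is 4.6 kcal/mol higher, in electronic energy in the gas phase. Outside that comparison, ωB97M-V/def2-TZVP, which benchmarks usually find more accurate, gives this step a reaction energy of -58.7 kcal/mol on the same geometries.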